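I start with what is drawn. The first partner is `[H]/[N:2]=[CH:5]/[C:4](C)=[N:3]\C`, a chain of four atoms: N2, C5, C4, N3. N2 sits at one end and carries only a hydrogen. C5 carries a hydrogen. C4 carries a methyl group. N3 sits at the other end and carries a methyl group too. Two double bonds are drawn, one at each nitrogen, with a single bond in the middle. The second partner is water, `[OH2:9]`. The product is `C[N:3]([OH:9])/[C:4](C)=[CH:5]\[NH2:2]`.

Now the bonds. N2-H9 forms. N3-O9 forms. O9-H9 breaks. In the chain, N2-C5 drops to a single bond, N3-C4 drops to a single bond, and C4-C5 rises to a double bond. So water is split across the two ends of the chain. The reacting atoms form a ring of six atoms at the transition state: N2, C5, C4, N3, O9, H9.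

What would one say with the structures alone? The forecaster reasoned that N2 has a lone pair and should take up H9 readily. It reasoned that the two methyl groups would make N2 more basic still. The forecaster thought that joining O9 to N3 would be the demanding part, because N3 should offer the oxygen no good place to attack. The forecaster judged that the product would give back only a small amount of conjugation energy, so the climb was expected to exceed that of water adding to an imine carbon. The forecaster pictured H9 moving over to N2 ahead of the rest, and it pictured O9 closing onto N3 only afterwards. The saddle point should then come late, and the path should run in two stages through its one saddle point.

Now I walk the path. Two conventions come first. For what I quote, energies are given in electronic energy at B3LYP-D3(BJ)/def2-SVP in the gas phase, unless something else is named, and a barrier is counted from the complex of the two partners. For the bonds, the bond orders are of Wiberg's kind, in the IAO basis and the charges are IAO charges.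

I begin near the reactant end and look at where H9 stands between O9 and N2. In the calculation, at 25% of the stretch of the path in which the bonds change the electronic energy at B3LYP-D3(BJ)/def2-SVP in the gas phase is 32.0 kcal/mol above the complex of the two partners, with N2-H9 at 1.56 Å (bond order 0.20), N3-O9 at 2.12 Å (0.11), O9-H9 at 1.00 Å (0.69).

Next I ask how high the top is. The computed path passes over a barrier of 48.1 kcal/mol in electronic energy above the complex of the two partners at B3LYP-D3(BJ)/def2-SVP in the gas phase. A second treatment on the same geometry yields a barrier of 56.3 kcal/mol in electronic energy above the complex of the two partners at ωB97M-V/def2-TZVP//B3LYP-D3(BJ)/def2-SVP in the gas phase. On the height: the blind forecast of 44.0 kcal/mol for the barrier in electronic energy above the complex of the two partners at B3LYP-D3(BJ)/def2-SVP in the gas phase was 4.1 kcal/mol too low.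

Where on the path is that top? The transition state lies at 46% of the stretch of the path in which the bonds change. The blind forecast that the transition state would be late does not hold: judged by how far the bond changes have come, the transition state is central.

Which of the two bonds to H9 moves, and when? As to their sequence, the forecast that N2-H9 would change before O9-H9 along the path does not hold: along the path N2-H9 and O9-H9 change together.

I go on to the product end and look at N3-O9 and at what remains of O9-H9. There, at 98% of the stretch of the path in which the bonds change the electronic energy at B3LYP-D3(BJ)/def2-SVP in the gas phase is 32.8 kcal/mol above the complex of the two partners, with N2-H9 at 1.02 Å (bond order 0.84), N3-O9 at 1.55 Å (0.88), O9-H9 at 1.83 Å (0.07).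

One question is left, the form of the whole path. The blind forecast that the path would run in two stages does not hold: the path has a single stage.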